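Notes to self on one step, so I can redo the reasoning from scratch later.

The forecaster could see the two structures, the bonds that change, the level, the medium and the question asked. It could see no number from the calculation. The step as drawn:

`[cH:3]1[cH:2][cH:11][n:9][n:1][cH:7]1.C/[CH:4]=[CH:6]/C>>C[C@H:4]1[C@@H:11]2[CH:2]=[CH:3][C@@H:7]([N:1]=[N:9]2)[C@@H:6]1C`

As drawn, from left to right, this step is a Diels-Alder reaction of an azine with an alkene or allene.

Partner A is `[cH:3]1[cH:2][cH:11][n:9][n:1][cH:7]1`, which bears N1, C2, C3, C7, N9 and C11, and partner B is `C/[CH:4]=[CH:6]/C`, which bears C4 and C6.

Reading the drawing first. Partner A is a six-membered ring with N1 and N9 side by side. C7 sits on N1, C11 sits on N9, and C3 and C2 complete the ring on the side opposite the nitrogens. Partner B has one double bond, C4-C6, with a methyl group on each end, drawn trans. Two bonds form, C11-C4 and C7-C6, so a new ring closes across the two ring carbons next to the nitrogens. In the product, C7 and C11 are linked by three bridges: the two nitrogens, the pair C3 and C2, and the pair C6 and C4. C4-C6 drops to a single bond. N9-N1 and C3-C2 each rise to a double bond. C11-N9, N1-C7, C2-C11 and C3-C7 each drop to a single bond.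

From these structures the forecaster reasoned that the main cost would be the ring giving up its ring stabilisation. It thought the two new bonds would repay that cost only in part at the saddle point. The forecaster judged that the nitrogens would lower that stabilisation somewhat and make the ring a better acceptor. It argued that two methyl groups would give the alkene only weak donating power. The forecaster concluded that the barrier would lie below that of an all-carbon ring and above that of a conventional activated diene.

For the geometry, the forecaster assumed that C11 and C7 would be equivalent and that C4 and C6 would be equivalent too. The two forming bonds should then have one common length. The forecaster reasoned that the ring's cost should make those bonds shorter than in facile cases. The transition state should therefore be central.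

Now to the calculation, starting with the energies. The level is ωB97M-V/def2-TZVP//B3LYP-D3(BJ)/def2-SVP in the gas phase, the energies are given in electronic energy and a barrier is counted from the separated molecules, unless something else is named. For the overall step the calculation finds a reaction energy of -12.1 kcal/mol at ωB97M-V/def2-TZVP//B3LYP-D3(BJ)/def2-SVP in the gas phase, in electronic energy, between the separate, relaxed molecules of the two sides.

How high is the saddle point between the two ends?

On the geometries optimised at B3LYP-D3(BJ)/def2-SVP, the saddle point's and those of the minima on both sides, the barrier in electronic energy above the separated molecules in the gas phase comes to 24.2 kcal/mol at B3LYP-D3(BJ)/def2-SVP, 23.5 kcal/mol at M06-2X/6-31G(d), 26.9 kcal/mol at M06-2X/def2-TZVP, 27.8 kcal/mol at ωB97X-D/6-311+G(d,p) and 27.2 kcal/mol at ωB97M-V/def2-TZVP. The blind forecast of 33.0 kcal/mol for the barrier in electronic energy above the separated molecules at ωB97M-V/def2-TZVP//B3LYP-D3(BJ)/def2-SVP in the gas phase lies 5.8 kcal/mol over the calculated value.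

Next, the two partners at the saddle point. The electronic distortion energy of partner A at B3LYP-D3(BJ)/def2-SVP in the gas phase, 28.3 kcal/mol, is larger than that of partner B, 16.8 kcal/mol. Once distorted, the pair meets with an electronic interaction energy of -20.8 kcal/mol between the two distorted partners at the transition state at B3LYP-D3(BJ)/def2-SVP in the gas phase.

Then the saddle point itself. The optimised structure has a single imaginary frequency of 496i cm-1, and the path runs in one stage. In that mode, C11-C4 makes up 50% of the stretching of the two forming bonds in the imaginary mode, and C7-C6 makes up 50% of the stretching of the two forming bonds in the imaginary mode.

Take the new bond on the N9 side of the ring, where the structure has C11-C4 at 2.13 Å at the transition state. The forecast of 2.18 Å for C11-C4 is 0.05 Å longer than the calculated value and counts as a hit. On the N1 side the structure has C7-C6 at 2.12 Å. The forecast of 2.18 Å for C7-C6 is 0.06 Å longer than the calculated value and counts as a hit. For scale, the calculation has C11-C4 at 1.57 Å at the product end of the path and C7-C6 at 1.56 Å.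

How far have the bonds come at the saddle point? The charges are IAO charges and the bond orders are of Wiberg's kind, in the IAO basis, at B3LYP-D3(BJ)/def2-SVP. The two new bonds show a bond order of 0.42 for C11-C4 at the transition state and a bond order of 0.42 for C7-C6. The alkene bond of partner B shows a bond order of 1.41 for C4-C6. In partner A, the two bonds headed for double-bond character show a bond order of 1.66 for N9-N1 and a bond order of 1.63 for C3-C2. The ring bonds to the nitrogens show a bond order of 1.21 for C11-N9 and a bond order of 1.21 for N1-C7. The remaining two ring bonds show a bond order of 1.22 for C2-C11 and a bond order of 1.21 for C3-C7. For the pair of new bonds the calculation has a synchronicity of 1.00 at the transition state. On average the two forming bonds stand at 45% of their change in bond order at the transition state. The blind forecast that the transition state would be central holds: this is a central transition state.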